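`C/[C:3]([C:4]#N)=[C:5](\O)[NH:8]N`

Start with the ring in which the bonds change: at the saddle point, the four reacting atoms C3, C4, N8 and C5 make it up. Write the step down and you have `C/[C:3]([C:4]#N)=[C:5](\O)[NH:8]N>>C[C:3]#[C:5]O.N#[C:4][NH:8]N`. A carbon-nitrogen bond forms, a carbon-carbon bond breaks, a carbon-nitrogen bond breaks and a carbon-carbon double bond becomes a triple bond: this pattern the step shares with the other members of its class, steps that start from one molecule, all from a public data set, all recomputed at one level. The class takes in which changing bonds share an atom and leaves out all else in a structure; in size the members go up to 10 non-hydrogen atoms.

What do you have on the left? One open-chain molecule, built around the C5-C3 double bond. What sits at C3? A methyl group and a cyano group, whose carbon is C4, triply bonded to its nitrogen. And at C5? A hydroxyl group and N8, which carries one hydrogen and an amino group. As drawn, the cyano group and N8 stand on the same side of that double bond, and the methyl and hydroxyl groups stand on the other.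

Which bonds change? C3-C4 breaks, N8-C5 breaks, and N8-C4 forms. What do you find on the right? Two molecules. In one, C5-C3 rises to a triple bond, with C3 bearing the methyl group and C5 the hydroxyl group. In the other, cyanohydrazine, you see N8 bearing the cyano group in place of its old link to C5.

Measured from the minimum at the reactant end of the path, the two barriers share one level, B3LYP-D3(BJ)/def2-SVP in the gas phase, which also gave geometries and harmonic frequencies; in this class one molecule passes through the saddle point. At absolute zero the vibrations still hold energy, the zero-point energy; its change up to the saddle point corrects the electronic barrier. This step has an electronic barrier of 97.3 kcal/mol; with zero-point energy it stands at 94.6 kcal/mol: a correction of -2.7 kcal/mol. Over 50 counted steps of the class: a median correction of -2.8 kcal/mol, -3.8 kcal/mol to -2.2 kcal/mol for four in five; this step's correction lies inside that range. With only the electronic barrier of a further step in hand: take off 2.8 kcal/mol, keep 1.0 kcal/mol as margin; at least four of five counted steps lay inside. What the median correction gives here, 94.5 kcal/mol, misses the computed 94.6 kcal/mol by 0.1 kcal/mol: inside the margin.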